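`C1CCC([n:7]2[n:3][n:9][cH:8][n:2]2)C1`

Read the drawing first. The cyclopentyl group sits on N7, a ring nitrogen flanked by N3 and N2. C8 carries only a hydrogen and sits between N2 and N9. The ring has five atoms, four nitrogens and one carbon: N7, N3, N9, C8 and N2. The one substituent is that saturated carbon ring, attached through a single carbon.

The reaction as drawn: `C1CCC([n:7]2[n:3][n:9][cH:8][n:2]2)C1>>C1CCC([N-:7][N+:2]#[CH:8])C1.[N:9]#[N:3]`.

Two bonds break, C8-N9 and N7-N3. N3 and N9 leave as dinitrogen, drawn with a triple bond. N7, N2 and C8 remain as a three-atom chain, with a formal minus on N7, a formal plus on N2 and a triple bond drawn between N2 and C8. The cyclopentyl group stays on N7.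

The step drawn here, read from left to right, is a loss of dinitrogen from a 2-substituted tetrazole to a nitrile imine.

The forecaster reasoned that the transition state must give up the stabilization of the six-electron ring while dinitrogen was only partly formed. It thought this combination would make the ring slow to split. The forecaster expected dinitrogen to be the driving force that would keep the step from being prohibitively uphill. The forecaster reasoned that the nitrile imine would stay high in energy because the cyclopentyl group would offer no pi system to delocalize charge. The forecaster argued that breaking two ring bonds for one new triple bond should leave the step endothermic on the electronic surface, but that count is mistaken, as the drawing has two new triple bonds, N3-N9 and N2-C8. It judged the gap between barrier and reaction energy to be the extra cost of dinitrogen adding back to the dipole.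

Now the height of the saddle point.

Here the level is ωB97M-V/def2-TZVP//B3LYP-D3(BJ)/def2-SVP in the gas phase, energies are told in electronic energy and a barrier is measured from the reactant at its lowest located minimum, save where something else is named.

For this step the calculation finds a barrier that comes to 52.6 kcal/mol above the reactant at its lowest located minimum, in electronic energy at ωB97M-V/def2-TZVP//B3LYP-D3(BJ)/def2-SVP in the gas phase.

As for the climb, the blind forecast of 43.0 kcal/mol for the barrier in electronic energy above the reactant at its lowest located minimum at ωB97M-V/def2-TZVP//B3LYP-D3(BJ)/def2-SVP in the gas phase turned out 9.6 kcal/mol too low.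

The first correction leaves a barrier that comes to 48.2 kcal/mol above the reactant at its lowest located minimum, in electronic energy with zero-point energy at ωB97M-V/def2-TZVP//B3LYP-D3(BJ)/def2-SVP in the gas phase.

The next rung is a barrier that comes to 49.0 kcal/mol above the reactant at its lowest located minimum, in enthalpy at ωB97M-V/def2-TZVP//B3LYP-D3(BJ)/def2-SVP in the gas phase.

Then comes a barrier that comes to 47.7 kcal/mol above the reactant at its lowest located minimum, in free energy (harmonic, 1 atm) at ωB97M-V/def2-TZVP//B3LYP-D3(BJ)/def2-SVP in the gas phase.

A different treatment of the low modes gives a barrier that comes to 47.6 kcal/mol above the reactant at its lowest located minimum, in free energy (low modes after Grimme, 1 atm) at ωB97M-V/def2-TZVP//B3LYP-D3(BJ)/def2-SVP in the gas phase.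

Moving to the other standard state gives a barrier that comes to 47.7 kcal/mol above the reactant at its lowest located minimum, in free energy (harmonic, 1 M) at ωB97M-V/def2-TZVP//B3LYP-D3(BJ)/def2-SVP in the gas phase.

Both changes at once give a barrier that comes to 47.6 kcal/mol above the reactant at its lowest located minimum, in free energy (low modes after Grimme, 1 M) at ωB97M-V/def2-TZVP//B3LYP-D3(BJ)/def2-SVP in the gas phase.

Now where the step leads.

The path ends at a reaction energy of 24.6 kcal/mol between the minima at the two ends of the path, in electronic energy at ωB97M-V/def2-TZVP//B3LYP-D3(BJ)/def2-SVP in the gas phase.

The geometry calculation has a reaction energy of 23.5 kcal/mol between the minima at the two ends of the path, in electronic energy at B3LYP-D3(BJ)/def2-SVP in the gas phase.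

The step also carries a reaction energy of 26.9 kcal/mol between the separate, relaxed molecules of the two sides, in electronic energy at ωB97M-V/def2-TZVP//B3LYP-D3(BJ)/def2-SVP in the gas phase.

The blind forecast of 19.0 kcal/mol for the reaction energy in electronic energy between the separate, relaxed molecules of the two sides at ωB97M-V/def2-TZVP//B3LYP-D3(BJ)/def2-SVP in the gas phase turned out 7.9 kcal/mol too low.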